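A: Seeing `[H]/N=[C:3](\[CH:1]=C)[CH:8](O)[CH:2]=O`, the forecaster thought at once of a vinyl group that would walk from C3 to the aldehyde carbon C2.

B: And the products?

A: They are `N=[C:3]=[CH:8]O` and `C=[CH:1][CH:2]=O`. As drawn, C2-C1 forms, while C3-C1 breaks and C8-C2 breaks. The reacting atoms C1, C3, C8 and C2 make a ring of four atoms at the transition state.

B: How did the forecaster get from that ring to a barrier?

A: The forecaster reasoned that a shift of a carbon group across four centres would get no orbital help from the neighbouring pi systems. It reasoned that two carbon-carbon sigma bonds would have to be given up in one motion, which should add to the cost.

B: Did it see anything that would ease the passage?

A: The forecaster thought that the imine nitrogen on C3 and the hydroxyl group on C8 would stabilise the developing cumulated double bond. It thought that the aldehyde oxygen should make C2 receptive to the incoming vinyl carbon. Even so, the forecaster expected the unfavourable geometry to decide the height of the barrier.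

B: What about the geometry of the saddle point?

A: The forecaster expected the forming and the breaking bond at C1 to be stretched alike, with the breaking one somewhat the longer. It reasoned that the cleavage at C2 would push the migration along. The forecaster judged that the transition state would be central.

B: Good. Now the calculation, starting with geometry. Where does the vinyl carbon begin?

A: The optimised reactant has C3-C1 measuring 1.48 Å at the reactant end of the path. At the saddle point the same bond appears as C3-C1 measuring 1.95 Å at the transition state.

B: And against the forecast?

A: On that bond, the forecast of 2.15 Å for C3-C1 came out 0.20 Å too long.

B: Next the new bond to the aldehyde carbon.

A: The calculation finds C2-C1 measuring 1.66 Å, on its way to C2-C1 measuring 1.48 Å at the product end of the path. The blind forecast of 2.05 Å for C2-C1 at the transition state came out 0.39 Å too long.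

B: That leaves the third bond, the one that releases the aldehyde carbon from C8.

A: It goes from C8-C2 measuring 1.54 Å at the reactant end of the path to C8-C2 measuring 1.58 Å at the transition state. For the comparison within the ring, C8-C2 at the transition state, 1.58 Å, is shorter than C3-C1, 1.95 Å.

B: Lengths are one measure. What do the bond orders say?

A: A word on definitions: bond orders are Wiberg bond orders in the IAO basis and charges are IAO charges, at B3LYP-D3(BJ)/def2-SVP. With these, C2-C1 has covered 71% of the way to its product bond order at the transition state, and C3-C1 has covered 59% of the way to its product bond order.

B: And C8-C2?

A: C8-C2 has covered 7% of the way to its product bond order. In the sequence, along the path C2-C1 changes before C8-C2, and along the path C3-C1 changes before C8-C2.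

B: Does the path split into separate events?

A: Along the path the bonds change in one stage. The computed structure has a synchronicity of 0.58 at the transition state.

B: Do the charges move on the carbon that gives up the vinyl group?

A: The analysis puts 0.16 e on C3 at the reactant end of the path and 0.29 e on C3 at the transition state. The aldehyde carbon carries 0.25 e on C2 at the reactant end of the path and 0.15 e on C2 at the transition state.

B: Where along the way does the saddle point stand overall?

A: On average the three forming and breaking bonds stand at 46% of their change in bond order. As to its position, the blind forecast that the transition state would be central holds: this is a central transition state.

B: Then the energies. What is the convention?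

A: It is this: unless something else is named, an energy here is an electronic energy at ωB97M-V/def2-TZVP on geometries from B3LYP-D3(BJ)/def2-SVP in the gas phase, and a barrier is counted from the minimum at the reactant end of the path.

B: What separates the two ends of the path?

A: The products lie at a 32.5 kcal/mol reaction energy in electronic energy between the minima at the two ends of the path at ωB97M-V/def2-TZVP//B3LYP-D3(BJ)/def2-SVP in the gas phase.

B: And the climb to the four-membered array?

A: The calculation gives a barrier in electronic energy above the minimum at the reactant end of the path at ωB97M-V/def2-TZVP//B3LYP-D3(BJ)/def2-SVP in the gas phase that comes to 77.7 kcal/mol.

B: Set against what was proposed from the structures alone?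

A: For this height, the blind forecast of 57.0 kcal/mol for the barrier in electronic energy above the minimum at the reactant end of the path at ωB97M-V/def2-TZVP//B3LYP-D3(BJ)/def2-SVP in the gas phase came out 20.7 kcal/mol too low.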